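`c12c(Nc3cc4sn[c:6]([C:4](=[O:7])[N:2]([CH3:1])[CH:5]5CC([CH2:3]5)(F)F)c4cc3)n[nH]c1cccn2`

I start with the bond C4-N2. That is the axis. On one end sits the carbonyl carbon C4, with O7 and the fused ring through C6. On the other end sits N2, with the methyl carbon C1 and the cyclobutane carbon C5. Here is the whole molecule: `c12c(Nc3cc4sn[c:6]([C:4](=[O:7])[N:2]([CH3:1])[CH:5]5CC([CH2:3]5)(F)F)c4cc3)n[nH]c1cccn2` The drawing serves for both ends of the path. The far corner of the cyclobutane carries the difluoro group. An amine link joins the fused ring to the pyrazolopyridine arm. What happens here is a rotation around the carbon-nitrogen bond of a tertiary amide. I keep my eye on the neighbours of C4 and N2. Structures and energies are those of OrbMol v2, which is a neural network potential.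

The forecaster had the structures, the kind of step and a remark on the starting form, and no number. It reasoned that C4-N2 had to give up its partial double-bond character at the saddle, once the nitrogen lone pair turned out of line with the carbonyl system. It weighed the fused isothiazole ring at C6, which competed weakly for the carbonyl yet, being electron-poor, made the carbonyl demand more from N2, and it kept the barrier near that of a tertiary aromatic amide. It placed the small methyl C1 on the oxygen side and the bulkier C5 facing the ring, and it took that crowding to lift the starting minimum and trim the barrier counted from it. At the saddle it pictured N2 pyramidalising and the crowding easing, with the lone pair turned away from O7. It gave the difluoro group only a remote pull on N2 and set the distant arm aside. Its final call made the axis at the saddle almost a single bond.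

Now the calculation speaks. Barriers start from the first minimum, in gas-phase electronic energy. I read off a barrier of 15.1 kcal/mol. One starting conformer stands behind the barrier. The end lies at 0.4 kcal/mol against the start, which counts as level. I set the forecast beside the result. For the barrier the forecast stood at 15.0 kcal/mol, 0.1 kcal/mol too low. OrbMol v2 mimics ωB97M-V/def2-TZVPD.

I go to the axis itself. C4-N2 measures 1.43 Å in the transition state, against 1.36 Å in the first minimum and 1.35 Å in the second minimum. On the axis at the saddle point the forecaster named 1.45 Å, which is 0.02 Å too long. Then I look at the nitrogen. At the saddle point the angle sum at N2 comes to about 340°; it is 360° in the first minimum and 360° in the second minimum. Now I track the groups on N2 around the axis. In the first minimum the torsion O7-C4-N2-C1 is about 10°, at the transition state 67°, in the second minimum about 170°. The torsion angle O7-C4-N2-C5 passes from about -170° in the first minimum to -62° at the saddle and to about -10° in the second minimum. Those angles tell me where each group goes. The side of O7 is held by C1 in the first minimum and by C5 in the second minimum. At the transition state C1 and C5 straddle the carbonyl plane and lean toward O7. I look beyond the axis. C4-C6 passes from 1.50 Å through 1.49 Å at the saddle to 1.50 Å. C4-C6 turns as well on the way. The torsion C1-N2-C5-C3 is about -135° in the first minimum, -176° at the saddle and about 130° in the second minimum. A turn about N2-C5 comes with the motion. One last bond remains on my list. C4-O7 is 1.22 Å in the first minimum, 1.21 Å at the saddle point and 1.22 Å in the second minimum. Just one of the two paths over the top was computed.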